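Read the groups straight off the drawing: `C/[CH:1]=[N+:2](/C)[O-:3].CCC(=O)/[CH:6]=[CH:7]/C>>CCC(=O)[C@H:6]1[O:3][N:2](C)[C@H:1](C)[C@@H:7]1C`. On the left, C1 carries a methyl group and a hydrogen and is double-bonded to N2. N2 carries a methyl group and O3, with a positive charge on N2 and a negative charge on O3. On the other partner, C6 carries the propanoyl group, C7 carries a methyl group, and a double bond joins the two. As drawn, from left to right, this step is a 1,3-dipolar cycloaddition of a nitrone to an alkene. Two bonds form, C1-C7 and O3-C6, while C1-N2 and C7-C6 each drop to a single bond. The product has a five-membered ring built from C1, N2, O3, C6 and C7.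

From the structures, the forecaster reasoned that the conjugated ketone on the alkene should lower the barrier, while the substituents at C1 and C7 should push it back up. The forecaster judged that these two effects would partly cancel. The forecaster also reasoned that swapping two double-bond links for two new single bonds should release energy, and that the new ring and the lost conjugation of the ketone should hold some of it back.

Now for the numbers. Here the level is ωB97M-V/def2-TZVP//B3LYP-D3(BJ)/def2-SVP in the gas phase, energies are told in electronic energy and a barrier is measured from the separated molecules, save where something else is named. The calculation finds a barrier that comes to 13.1 kcal/mol above the separated molecules, in electronic energy at ωB97M-V/def2-TZVP//B3LYP-D3(BJ)/def2-SVP in the gas phase. The blind forecast of 18.0 kcal/mol for the barrier in electronic energy above the separated molecules at ωB97M-V/def2-TZVP//B3LYP-D3(BJ)/def2-SVP in the gas phase turned out 4.9 kcal/mol too high.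

That same saddle point can be quoted in other kinds of energy. With the vibrations brought in, the first entry is a barrier that comes to 15.1 kcal/mol above the separated molecules, in electronic energy with zero-point energy at ωB97M-V/def2-TZVP//B3LYP-D3(BJ)/def2-SVP in the gas phase. Next comes a barrier that comes to 14.3 kcal/mol above the separated molecules, in enthalpy at ωB97M-V/def2-TZVP//B3LYP-D3(BJ)/def2-SVP in the gas phase. The step to free energy brings a barrier that comes to 28.5 kcal/mol above the separated molecules, in free energy (harmonic, 1 atm) at ωB97M-V/def2-TZVP//B3LYP-D3(BJ)/def2-SVP in the gas phase. Changing the standard state then gives a barrier that comes to 26.6 kcal/mol above the separated molecules, in free energy (harmonic, 1 M) at ωB97M-V/def2-TZVP//B3LYP-D3(BJ)/def2-SVP in the gas phase.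

The treatment of low modes after Grimme places each vibration's entropy between that of a harmonic oscillator and that of a free rotor, with softer vibrations sitting closer to the rotor, while zero-point energy and enthalpy stay harmonic. This treatment yields a barrier that comes to 29.1 kcal/mol above the separated molecules, in free energy (low modes after Grimme, 1 atm) at ωB97M-V/def2-TZVP//B3LYP-D3(BJ)/def2-SVP in the gas phase. Its counterpart for the other standard state is a barrier that comes to 27.2 kcal/mol above the separated molecules, in free energy (low modes after Grimme, 1 M) at ωB97M-V/def2-TZVP//B3LYP-D3(BJ)/def2-SVP in the gas phase.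

The method can be changed as well as the kind of energy. Level after level on the same structures (the saddle point and the minima on both sides, from B3LYP-D3(BJ)/def2-SVP), the barrier in electronic energy above the separated molecules in the gas phase reads 5.9 kcal/mol at B3LYP-D3(BJ)/def2-SVP, 12.9 kcal/mol at B3LYP-D3(BJ)/def2-TZVP, 11.5 kcal/mol at M06-2X/6-311+G(d,p), 14.6 kcal/mol at ωB97X-D/def2-TZVP and 13.1 kcal/mol at ωB97M-V/def2-TZVP. Taking these in turn, set against B3LYP-D3(BJ)/def2-SVP, B3LYP-D3(BJ)/def2-TZVP//B3LYP-D3(BJ)/def2-SVP raises the barrier, counted from the separated molecules, by 7.0 kcal/mol; both barriers are in electronic energy in the gas phase. Likewise, set against B3LYP-D3(BJ)/def2-SVP, M06-2X/6-311+G(d,p)//B3LYP-D3(BJ)/def2-SVP raises the barrier, counted from the separated molecules, by 5.6 kcal/mol; both barriers are in electronic energy in the gas phase. For the last comparison, set against B3LYP-D3(BJ)/def2-SVP, ωB97X-D/def2-TZVP//B3LYP-D3(BJ)/def2-SVP raises the barrier, counted from the separated molecules, by 8.7 kcal/mol; both barriers are in electronic energy in the gas phase.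

Past the saddle point the ring is closed. The path ends with a -19.5 kcal/mol reaction energy between the minima at the two ends of the path, in electronic energy at ωB97M-V/def2-TZVP//B3LYP-D3(BJ)/def2-SVP in the gas phase. The same two ends show a -12.5 kcal/mol reaction energy between the minima at the two ends of the path, in electronic energy at B3LYP-D3(BJ)/def2-SVP in the gas phase. The calculation also gives a -29.5 kcal/mol reaction energy between the separate, relaxed molecules of the two sides, in electronic energy at ωB97M-V/def2-TZVP//B3LYP-D3(BJ)/def2-SVP in the gas phase. As for the overall balance of the step, the blind forecast of -26.0 kcal/mol for the reaction energy in electronic energy between the separate, relaxed molecules of the two sides at ωB97M-V/def2-TZVP//B3LYP-D3(BJ)/def2-SVP in the gas phase turned out 3.5 kcal/mol too high.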